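Let us put both partners on the board and read what sits where. The amine is `CC(C)[CH:9](C)[NH2:2]`: C9 carries a methyl group, the amino group, an isopropyl group and the hydrogen H9, and N2 carries H2. Its partner is `N=[C:1]=[CH2:11]`, three heavy atoms in a row, with C1 in the middle between an imine nitrogen and the methylene carbon C11. Both channels hand two hydrogens from the amine to C1 and C11, and both give the same ethanimine, `[H]/N=C/C`.

Now the fork. In channel 1, written `CC(C)[CH:9](C)[NH2:2].N=[C:1]=[CH2:11]>>[H]/[N:2]=[C:9](\C)C(C)C.[H]/N=[CH:1]/[CH3:11]`, C9-H9 breaks and H2-N2 breaks. C1-H9 forms and C11-H2 forms. What remains of the amine is the ketimine `[H]/[N:2]=[C:9](\C)C(C)C`, in which C9-N2 rises to a double bond. For channel 2 we relabel the amine as `C[CH:9](N)[CH:5](C)C`, where C5 is the isopropyl carbon next to C9 and bears H5. There C9-H9 breaks again, and C5-H5 breaks. This time C11-H9 forms and C1-H5 forms. The amine residue is the enamine `C[C:5](C)=[C:9](C)N`, in which C9-C5 rises to a double bond. In each channel C11-C1 drops to a single bond, and in each the reacting atoms form a ring of six atoms at the transition state.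

What would one say from the drawings alone? The forecaster reasoned that C1 should be the electron-poor site of the ketenimine and that C11 should carry the excess density. It argued that a transfer should go best with a hydridic hydrogen to C1 and a protic hydrogen to C11. To the forecaster, channel 1 would meet that polarity, with H2 coming off a polar bond to nitrogen and H9 made hydridic by the neighbouring lone pair. The forecaster thought that the new double bond between carbon and nitrogen would repay much of the outlay. For channel 2 it reasoned that two bonds from carbon to hydrogen would have to break with the polarity reversed, and that the enamine double bond would stabilise less. The forecaster expected that channel 1 would have the lower barrier, with a wide gap between the two.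

Before any energy, the convention: barriers are counted from the separate reactants, each as the data set optimised it on its own; unless something else is named they are given in electronic energy, in the gas phase, at B3LYP-D3/TZVP. The energies are the RGD1 data set's own, at B3LYP-D3/TZVP; the set assigned each saddle point to its reaction with a trained classifier and reports no path followed from any of them at a DFT level; bond orders and charges are ours, at B3LYP-D3(BJ)/def2-SVP on the data set's geometries. On which barrier lies below the other: the blind forecast that channel 1 would have the lower barrier holds: the barrier in electronic energy at B3LYP-D3/TZVP in the gas phase (above the separate reactants, each as the data set optimised it on its own) on channel 2, 52.9 kcal/mol, is higher than that on channel 1, 42.3 kcal/mol. As for the size of the difference, the blind forecast of 18.0 kcal/mol for the gap by which channel 1 would lie below the other, both barriers taken in electronic energy at B3LYP-D3/TZVP in the gas phase (above the separate reactants, each as the data set optimised it on its own), came out 7.4 kcal/mol too large.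

For the board we write it down plainly: channel 1 has the lower barrier of the two channels told here. Side by side, the barrier in electronic energy at B3LYP-D3/TZVP in the gas phase (above the separate reactants, each as the data set optimised it on its own) of channel 2 lies 10.6 kcal/mol above that of channel 1. The product sides differ as well: the reaction energy in electronic energy at B3LYP-D3/TZVP in the gas phase (between the molecules of the two sides, each as the data set optimised it on its own) on channel 2, -9.5 kcal/mol, is higher than that on channel 1, -12.9 kcal/mol.

Now to the two saddle points themselves. A word on the yardstick: bond orders are Wiberg bond orders in the IAO basis and charges are IAO charges, at B3LYP-D3(BJ)/def2-SVP on the data set's geometries. On where they sit between the two sides, the transition state is central in both channels. For the hydrogen that goes to C1 in channel 1, C9-H9 stands at 53% of its change in bond order at the transition state of channel 1, and C1-H9 stands at 52% of its change in bond order. For the hydrogen from nitrogen, H2-N2 stands at 41% of its change in bond order, and C11-H2 stands at 40% of its change in bond order. Turning to channel 2 and its H9, C9-H9 stands at 58% of its change in bond order at the transition state of channel 2, and C11-H9 stands at 57% of its change in bond order. For H5 of channel 2, C5-H5 stands at 36% of its change in bond order, and C1-H5 stands at 34% of its change in bond order. Between these two transfers the calculation is clear: at the transition state of channel 2, C9-H9 is further along than C5-H5, and C11-H9 is further along than C1-H5 at the transition state of channel 2.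

Both channels take H9 from C9, which gives us two atoms to compare directly. On the carbon, the charge on C9 at the transition state of channel 1, 0.11 e, is more positive than that at the transition state of channel 2, 0.04 e. On the hydrogen, the charge on H9 at the transition state of channel 1, 0.07 e, is more negative than that at the transition state of channel 2, 0.14 e. Does the charge on H9 go along with the barrier in this pair?

In this pair the lower barrier in electronic energy at B3LYP-D3/TZVP in the gas phase goes with the less positive charge on H9 at the transition state.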